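`FC(F)(F)O[C@H:1]1[CH:3]=[CH:6][O:5]1`

The one bond that has to be broken is O5-C1, in this reaction: `FC(F)(F)O[C@H:1]1[CH:3]=[CH:6][O:5]1>>FC(F)(F)O/[CH:1]=[CH:3]/[CH:6]=[O:5]`. The step drawn here, read from left to right, is a four-electron ring opening of a 2H-oxete.

The starting molecule is `FC(F)(F)O[C@H:1]1[CH:3]=[CH:6][O:5]1`, with a ring of four atoms that run C1, C3, C6, O5 around it. C1 is the saturated ring carbon. It carries one hydrogen and the trifluoromethoxy group, and it is bonded to C3 and O5 in the ring. It therefore bears two oxygens, O5 and the oxygen of the trifluoromethoxy group, and it is the one stereocentre of the molecule, drawn with a set configuration. C3 and C6 are the two alkene carbons of the ring, each with one hydrogen, joined by the one double bond of the ring. O5 is the ring oxygen, with single bonds to C1 and C6.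

Nothing has to be made between atoms that were not already joined. In this step C3-C1 rises to a double bond, O5-C6 rises to a double bond, and C6-C3 drops to a single bond. No hydrogen moves: C1, C3 and C6 each keep the one they have. The oxygen of the trifluoromethoxy group stays on C1, and the three fluorines stay on their carbon.

The product `[O:5]=[CH:6]/[CH:3]=[CH:1]/OC(F)(F)F` has no ring. O5 is now the carbonyl oxygen of an aldehyde at C6, and C1 is an alkene carbon bearing the trifluoromethoxy group. The new double bond C3-C1 is drawn trans, with the trifluoromethoxy group and C6 on opposite sides. The stereocentre at C1 is gone.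

Electronic energies in the gas phase, barriers from the reactant at its lowest located minimum; both levels on geometries from B3LYP-D3(BJ)/def2-SVP. This step's barrier is 22.1 kcal/mol at M06-2X/def2-TZVP and 19.5 kcal/mol at ωB97M-V/def2-TZVP: it moves by -2.6 kcal/mol. For that change the class's median is -2.7 kcal/mol over 206 steps computed alike; eight of ten lie between -3.1 kcal/mol and -2.3 kcal/mol; this step lies inside that span. Add the class's median to a barrier at M06-2X/def2-TZVP: in eight of ten or more of these steps the sum lay within 0.4 kcal/mol of the barrier at ωB97M-V/def2-TZVP; on a next step of the class allow for as much. This step's own sum, 19.4 kcal/mol, misses its barrier at ωB97M-V/def2-TZVP by 0.1 kcal/mol: within the allowance.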